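`C=C/[CH:6]=[N+:7](/C)[CH2-:2].C/[CH:1]=[CH:8]/CC#N`

Two bonds have to be made, C6-C1 and C2-C8, and none has to be broken outright. The reaction as drawn is `C=C/[CH:6]=[N+:7](/C)[CH2-:2].C/[CH:1]=[CH:8]/CC#N>>C=C[C@H:6]1[N:7](C)[CH2:2][C@@H:8](CC#N)[C@@H:1]1C`.

Read from the labels, C6 carries the vinyl group and is doubly bonded to N7, the nitrogen with the formal positive charge and a methyl group. N7 is also joined to C2, a methylene end with the formal negative charge. In the second molecule C1 and C8 share the double bond; C1 bears a methyl group and C8 bears a cyanomethyl group.

As drawn, from left to right, this step is a 1,3-dipolar cycloaddition of an azomethine ylide to an alkene.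

In the drawn product, C6-N7 drops to a single bond, and C1-C8 drops to a single bond. The formal charges on N7 and C2 are gone. C6, N7, C2, C8 and C1 stand in one ring of five atoms, with the vinyl group still on C6, the methyl group on N7, the methyl group on C1 and the cyanomethyl group on C8. Three of these ring atoms, C6, C8 and C1, carry drawn stereo marks.

The calculation follows the atoms from one drawing to the other. The path runs in one stage. Unless something else is named, an energy here is an electronic energy at B3LYP-D3(BJ)/def2-SVP in the gas phase and a barrier is counted from the complex of the two partners. The bond orders are of Wiberg's kind, in the IAO basis.

At what distances from each other do C6 and C1 stand on the way to the barrier, and C2 and C8? 26% of the way along the stretch of the path in which the bonds change, the electronic energy at B3LYP-D3(BJ)/def2-SVP in the gas phase lies 5.7 kcal/mol above the complex of the two partners; C6-C1 measures 2.66 Å (bond order 0.12), C2-C8 measures 2.56 Å (0.15).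

Where does the transition state for making C6-C1 and C2-C8 lie? The transition state lies at 42% of the stretch of the path in which the bonds change.

How far has the change in C6-C1 and C2-C8 come at the transition state? The two forming bonds have made 28% of their change in bond order at the transition state, on average: by that measure (under 40% early, over 60% late) it is early; where it lies on the way, in per cent of the stretch, is another measure.

How high is the barrier to making C6-C1 and C2-C8? The calculation gives a barrier of 7.3 kcal/mol in electronic energy above the complex of the two partners at B3LYP-D3(BJ)/def2-SVP in the gas phase. Beside it stands a barrier of 8.8 kcal/mol in electronic energy above the complex of the two partners at ωB97M-V/def2-TZVP//B3LYP-D3(BJ)/def2-SVP in the gas phase.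

What lengths and bond orders do C6-C1 and C2-C8 reach on the other side of the barrier? 97% of the way along the stretch of the path in which the bonds change, the electronic energy at B3LYP-D3(BJ)/def2-SVP in the gas phase lies 36.0 kcal/mol below the complex of the two partners; C6-C1 measures 1.73 Å (bond order 0.89), C2-C8 measures 1.64 Å (0.94).

At 97% of that stretch the path is not yet at its end: the energy there lies 18.9 kcal/mol above the minimum at the product end of the path. The step as a whole comes out with a -54.9 kcal/mol reaction energy in electronic energy between the minima at the two ends of the path at B3LYP-D3(BJ)/def2-SVP in the gas phase. On the same geometries the more reliable ωB97M-V/def2-TZVP gives this step a reaction energy of -64.7 kcal/mol.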